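`COc1ccc([C@H]2SCC(=O)N(C[CH:6]=[CH2:4])c3c2c2cn[nH]c2c[c:5]3)cc1`

A: C5 is the ring carbon without its hydrogen, next to the carbon that bears the amide nitrogen. That nitrogen carries an allyl group, with C6 as its inner alkene carbon and C4 as its terminal one: `COc1ccc([C@H]2SCC(=O)N(C[CH:6]=[CH2:4])c3c2c2cn[nH]c2c[c:5]3)cc1>>COc1ccc([C@H]2SCC(=O)N3C[C@@H:6]([CH2:4])[c:5]4cc5[nH]ncc5c2c43)cc1`.

B: Which bonds change?

A: C6-C5 forms, and C4-C6 falls to a single bond. In the product, the open valence sits on C4, the methylene end.

A: Read left to right, the step is a five-membered ring closure by an aryl radical onto an allyl group.

B: What would one expect from the structures?

A: The forecaster reasoned that an unstabilized aryl radical would be very reactive. It expected a strongly exergonic trade of an alkene pi bond for a carbon-carbon sigma bond, so the transition state should be early and the forming bond long.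

B: And what should the step cost?

A: The forecaster judged the main cost to be geometric. The allyl arm would have to rotate over the radical lobe, and that loss of rotational freedom should add an entropic penalty to the free energy.

B: How far apart are C6 and C5 at the saddle?

A: The optimised structure shows a C6-C5 length of 2.27 Å at the saddle point, with C4-C6 measuring 1.35 Å in the transition state. On the forming bond, the guess of 2.32 Å for C6-C5 turned out 0.05 Å too long.

B: Now C4-C6 on either side, please.

A: The computation finds a C4-C6 length of 1.33 Å in the path's first minimum and C4-C6 measuring 1.48 Å at the path's end. The new ring bond shows a C6-C5 length of 1.52 Å at the product end.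

B: How high does the barrier lie?

A: Counting starts at the path's first minimum, with gas-phase free energy (low modes after Grimme, 1 atm and 298 K). The origin of the energies and structures is a neural network potential, OrbMol v2. The climb comes out as a barrier that comes to 3.7 kcal/mol. The blind guess of 6.0 kcal/mol for the barrier came out 2.3 kcal/mol too high. The path began from a single starting conformer.

B: And the energy of the whole step?

A: The step closes with a reaction energy that comes to -30.8 kcal/mol between the two end minima. The potential was built to copy ωB97M-V in def2-TZVPD.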